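Start with what sits on the reacting atoms in `CO[C:8]1=[CH:1][CH:7]=[CH:9]C1.FC(F)[CH:5]=[O:2]>>CO[C@@:8]12C[C@@H:9]([CH:7]=[CH:1]1)[O:2][C@H:5]2C(F)F`. C8 carries the methoxy group and sits in a five-membered ring, double-bonded to C1. C9, at the other end of the chain through C1 and C7, carries a hydrogen and stands next to the ring's methylene group. The aldehyde carbon C5 carries a hydrogen and a difluoromethyl group, and it is double-bonded to O2. Two bonds form, C8-C5 and C9-O2. C5-O2, C8-C1 and C7-C9 each drop to a single bond, and C1-C7 rises to a double bond.

As drawn, from left to right, this step is a hetero-Diels-Alder reaction of a diene with a heterodienophile.

The forecaster reasoned that the methoxy group would enrich the terminus far from it, and that the electron-poor carbon C5 would pair with C9. The forecaster judged the drawn pairing of C8 with C5 and C9 with O2 to be the reverse of that. It thought the difluoromethyl group would make the aldehyde strongly electrophilic and would lower the barrier relative to an unactivated aldehyde. The forecaster expected a barrier somewhat above that of a matched pairing. For the reaction energy, the forecaster reasoned that swapping two pi bonds for two sigma bonds would pay off. It expected the strong carbonyl pi bond, the bicyclic ring and the lost conjugation of the methoxy group to cut into that. The forecaster expected a downhill step short of an all-carbon cycloaddition.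

Here the level is ωB97M-V/def2-TZVP//B3LYP-D3(BJ)/def2-SVP in the gas phase, energies are told in electronic energy and a barrier is measured from the separated molecules, save where something else is named.

The calculation finds a barrier that comes to 15.6 kcal/mol in electronic energy above the separated molecules at ωB97M-V/def2-TZVP//B3LYP-D3(BJ)/def2-SVP in the gas phase. On the height of the climb, the blind forecast of 22.0 kcal/mol for the barrier in electronic energy above the separated molecules at ωB97M-V/def2-TZVP//B3LYP-D3(BJ)/def2-SVP in the gas phase came out 6.4 kcal/mol too high.

A chemist planning a reaction will meet other versions of this one saddle point. With zero-point energy added, the figure is a barrier that comes to 17.6 kcal/mol in electronic energy with zero-point energy above the separated molecules at ωB97M-V/def2-TZVP//B3LYP-D3(BJ)/def2-SVP in the gas phase. Enthalpy is the next kind of energy, with a barrier that comes to 16.7 kcal/mol in enthalpy above the separated molecules at ωB97M-V/def2-TZVP//B3LYP-D3(BJ)/def2-SVP in the gas phase. Free energy comes next, with a barrier that comes to 31.6 kcal/mol in free energy (harmonic, 1 atm) above the separated molecules at ωB97M-V/def2-TZVP//B3LYP-D3(BJ)/def2-SVP in the gas phase. Put as a shift, the barrier, counted from the separated molecules, rises by 16.0 kcal/mol when free energy (harmonic, 1 atm) takes the place of electronic energy at B3LYP-D3(BJ)/def2-SVP in the gas phase. Treating the low modes after Grimme gives a barrier that comes to 31.8 kcal/mol in free energy (low modes after Grimme, 1 atm) above the separated molecules at ωB97M-V/def2-TZVP//B3LYP-D3(BJ)/def2-SVP in the gas phase.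

The standard state is the reference amount of each species at which a free energy is counted, a fixed pressure for a gas and a fixed concentration for dissolved molecules. On the concentration footing, the harmonic treatment gives a barrier that comes to 29.7 kcal/mol in free energy (harmonic, 1 M) above the separated molecules at ωB97M-V/def2-TZVP//B3LYP-D3(BJ)/def2-SVP in the gas phase. The Grimme treatment on that footing gives a barrier that comes to 29.9 kcal/mol in free energy (low modes after Grimme, 1 M) above the separated molecules at ωB97M-V/def2-TZVP//B3LYP-D3(BJ)/def2-SVP in the gas phase.

Now to where the step leads. The minima show a reaction energy of -6.5 kcal/mol in electronic energy between the minima at the two ends of the path at ωB97M-V/def2-TZVP//B3LYP-D3(BJ)/def2-SVP in the gas phase. The same minima show a reaction energy of -1.5 kcal/mol in electronic energy between the minima at the two ends of the path at B3LYP-D3(BJ)/def2-SVP in the gas phase. The separated molecules show a reaction energy of -13.7 kcal/mol in electronic energy between the separate, relaxed molecules of the two sides at ωB97M-V/def2-TZVP//B3LYP-D3(BJ)/def2-SVP in the gas phase. The blind forecast of -15.0 kcal/mol for the reaction energy in electronic energy between the separate, relaxed molecules of the two sides at ωB97M-V/def2-TZVP//B3LYP-D3(BJ)/def2-SVP in the gas phase came out 1.3 kcal/mol too low, which counts as a hit.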